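A: Given `C[C:7]1=[C:4](N)[C@H:5]([O:1]O)C1>>C[C@:7]1([O:1]O)C[CH:5]=[C:4]1N`, the forecaster thought of a shift of the hydroperoxy group across the small ring.

B: What does the drawing itself say?

A: O1 leaves C5 and attaches to C7. So C5-O1 breaks and C7-O1 forms. C4-C7 drops to a single bond while C5-C4 rises to a double bond. The amino group stays on C4 and the methyl group stays on C7.

B: Where did the forecaster think the saddle point would lie between the two ends?

A: The forecaster reasoned that only one oxygen-carbon bond was exchanged for another. It judged that going from a secondary to a tertiary carbon at the oxygen would roughly cancel the change from a tetrasubstituted to a trisubstituted double bond. The transition state should then sit midway between the two minima, central in character.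

B: And how high should the climb be?

A: The forecaster argued that a concerted four-electron shift of a sigma bond was forbidden. It reasoned that the migration had to borrow heterolytic character. Positive charge should gather on the unit C5-C4-C7, and the hydroperoxy fragment should carry negative charge. The nitrogen lone pair on C4 should stabilise the positive unit. The forecaster judged that this charge separation would be costly and would set the barrier.

B: What about the two partial bonds?

A: The forecaster pictured the oxygen bridging C5 and C7 across the ring. It expected C5-O1 to be slightly shorter than C7-O1 because the oxygen would lean toward the secondary carbon.

B: Then to the calculation. How are its energies defined?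

A: By one convention: unless something else is named, an energy here is an electronic energy at M06-2X/def2-TZVP on geometries from B3LYP-D3(BJ)/def2-SVP in the gas phase, and a barrier is counted from the minimum at the reactant end of the path. The optimised saddle point has a single imaginary frequency of 213i cm-1, and the path runs in one stage.

B: How do the two ends compare?

A: The calculation has a reaction energy in electronic energy between the minima at the two ends of the path at M06-2X/def2-TZVP//B3LYP-D3(BJ)/def2-SVP in the gas phase that comes to -0.1 kcal/mol.

B: And the climb?

A: In the calculation, with the saddle point and the minima on both sides kept as optimised at B3LYP-D3(BJ)/def2-SVP, the barrier in electronic energy above the minimum at the reactant end of the path in the gas phase comes to 56.6 kcal/mol at B3LYP-D3(BJ)/def2-SVP, 60.4 kcal/mol at ωB97M-V/def2-TZVP and 64.3 kcal/mol at M06-2X/def2-TZVP. The blind forecast of 32.0 kcal/mol for the barrier in electronic energy above the minimum at the reactant end of the path at M06-2X/def2-TZVP//B3LYP-D3(BJ)/def2-SVP in the gas phase came out 32.3 kcal/mol too low.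

B: Take the breaking bond next.

A: The path opens with C5-O1 at 1.41 Å at the reactant end of the path, and the saddle point has C5-O1 at 2.20 Å at the transition state. The forecast of 2.12 Å for C5-O1 came out 0.08 Å too short, which counts as a hit.

B: And the forming bond?

A: The product end has C7-O1 at 1.43 Å at the product end of the path, and the saddle point has C7-O1 at 2.25 Å at the transition state. The forecast of 2.20 Å for C7-O1 came out 0.05 Å too short, which counts as a hit.

B: How far have the bonds come at that point?

A: A word on terms: by bond order is meant the Wiberg bond order in the IAO basis, by charge the IAO charge, at B3LYP-D3(BJ)/def2-SVP. The saddle point has C7-O1 with a bond order of 0.32 at the transition state and C5-O1 with a bond order of 0.35. In the ring, it has C4-C7 with a bond order of 1.32 and C5-C4 with a bond order of 1.35. C7-O1 has covered 32% of the way to its product bond order, and C5-O1 has covered 64% of the way to its product bond order. The two forming and breaking bonds have made 48% of their change in bond order on average.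

B: So what is the look of the transition state?

A: The blind forecast that the transition state would be central holds: the saddle point is central.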